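I start with the bonds in `Br[C:3]#[N+:7][O-:9].C[C:1](C)=[CH:8]c1cccnc1>>C[C:1]1(C)[O:9][N:7]=[C:3](Br)[C@H:8]1c1cccnc1`. Two new bonds have to form: C3-C8 and O9-C1. No bond breaks outright. C8-C1 drops to a single bond. C3-N7 is drawn triple on the left and double on the right. As drawn, O9 carries the negative charge and N7 the positive one. C3 bears the bromine, C1 bears the two methyl groups, and C8 bears the pyridine ring and one hydrogen. The chain O9, N7, C3 meets the pair C8, C1 at both ends, so a ring closes. I count the product ring: C1, O9, N7, C3, C8, five atoms. As drawn, from left to right, this step is a 1,3-dipolar cycloaddition of a nitrile oxide to an alkene.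

That settles the structures. Now my questions. How high is the barrier of this step? What becomes of that number when I change the kind of energy? What becomes of it when I keep the structures and change the level?

I need a convention before I quote anything: unless the sentence names something else, read every energy as electronic energy at ωB97M-V/def2-TZVP on geometries from B3LYP-D3(BJ)/def2-SVP in the gas phase and every barrier as measured from the separated molecules. My starting point for this saddle point is a barrier of 9.7 kcal/mol at ωB97M-V/def2-TZVP//B3LYP-D3(BJ)/def2-SVP in the gas phase, in electronic energy, above the separated molecules.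

Now I walk through the kinds of energy, one at a time. With zero-point energy, the step has a barrier of 10.0 kcal/mol at ωB97M-V/def2-TZVP//B3LYP-D3(BJ)/def2-SVP in the gas phase, in electronic energy with zero-point energy, above the separated molecules. Going from electronic energy to electronic energy with zero-point energy at B3LYP-D3(BJ)/def2-SVP in the gas phase moves the barrier, counted from the separated molecules, by 0.3 kcal/mol: the two values count as about the same.

Enthalpy is my next stop. Here the calculation has a barrier of 9.5 kcal/mol at ωB97M-V/def2-TZVP//B3LYP-D3(BJ)/def2-SVP in the gas phase, in enthalpy, above the separated molecules. Going from electronic energy to enthalpy at B3LYP-D3(BJ)/def2-SVP in the gas phase moves the barrier, counted from the separated molecules, by 0.2 kcal/mol: the two values count as about the same.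

Then I move to free energy. The step now stands at a barrier of 22.1 kcal/mol at ωB97M-V/def2-TZVP//B3LYP-D3(BJ)/def2-SVP in the gas phase, in free energy (harmonic, 1 atm), above the separated molecules. Going from electronic energy to free energy (harmonic, 1 atm) at B3LYP-D3(BJ)/def2-SVP in the gas phase raises the barrier, counted from the separated molecules, by 12.4 kcal/mol.

I change the treatment of the low modes next. That version comes to a barrier of 22.4 kcal/mol at ωB97M-V/def2-TZVP//B3LYP-D3(BJ)/def2-SVP in the gas phase, in free energy (low modes after Grimme, 1 atm), above the separated molecules.

One choice remains, the standard state. The standard state is the reference amount of each species at which a free energy is counted: a chosen pressure for a gas, a chosen concentration for dissolved molecules. With the harmonic treatment, the new reference gives a barrier of 20.2 kcal/mol at ωB97M-V/def2-TZVP//B3LYP-D3(BJ)/def2-SVP in the gas phase, in free energy (harmonic, 1 M), above the separated molecules. With the low modes treated after Grimme, I arrive at a barrier of 20.5 kcal/mol at ωB97M-V/def2-TZVP//B3LYP-D3(BJ)/def2-SVP in the gas phase, in free energy (low modes after Grimme, 1 M), above the separated molecules.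

Now I go back to electronic energy, keep the geometries and swap the level. One set of structures, the saddle point and the minima on both sides as optimised at B3LYP-D3(BJ)/def2-SVP, gives a barrier in electronic energy above the separated molecules in the gas phase of 4.8 kcal/mol at B3LYP-D3(BJ)/def2-SVP, 2.6 kcal/mol at B3LYP-D3(BJ)/6-31G(d), 7.1 kcal/mol at B3LYP-D3(BJ)/def2-TZVP, 5.9 kcal/mol at PBE0-D3(BJ)/def2-SVP and 9.7 kcal/mol at ωB97M-V/def2-TZVP. I take each swap on its own. The opening swap keeps the functional: in electronic energy in the gas phase, the change from B3LYP-D3(BJ)/def2-SVP to B3LYP-D3(BJ)/6-31G(d)//B3LYP-D3(BJ)/def2-SVP lowers the barrier, counted from the separated molecules, by 2.2 kcal/mol. The next one keeps the functional too: in electronic energy in the gas phase, the change from B3LYP-D3(BJ)/def2-SVP to B3LYP-D3(BJ)/def2-TZVP//B3LYP-D3(BJ)/def2-SVP raises the barrier, counted from the separated molecules, by 2.3 kcal/mol. The third swaps the functional and keeps the basis set: in electronic energy in the gas phase, the change from B3LYP-D3(BJ)/def2-SVP to PBE0-D3(BJ)/def2-SVP//B3LYP-D3(BJ)/def2-SVP raises the barrier, counted from the separated molecules, by 1.1 kcal/mol.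

Where does the step lead? The step shows a -42.8 kcal/mol reaction energy at B3LYP-D3(BJ)/def2-SVP in the gas phase, in electronic energy, between the minima at the two ends of the path. It has a -53.4 kcal/mol reaction energy at ωB97M-V/def2-TZVP//B3LYP-D3(BJ)/def2-SVP in the gas phase, in electronic energy, between the minima at the two ends of the path.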